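The question is how high the barrier of the reaction `C(OCC)(=O)c1[c:3]([O-:4])nnn1C.c1cc(ccc1[CH2:2][Br:6])F>>[CH2:2](c1ccc(cc1)F)[O:4][c:3]1nnn(C)c1C(=O)OCC.[Br-:6]` lies and how long O4-C2 and C2-Br6 are at its transition state.

The forecaster pictured an attack of O4 on C2 from the rear with bromide leaving C2 in the same act. What happens here is a halide displacement at carbon by an aryloxide. As drawn, O4-C2 forms and C2-Br6 breaks. In the product O4 is bonded to C2, and bromide carries the negative charge.

The forecaster reasoned that the two reactants would bind tightly as ion and dipole, and it judged that this stabilised minimum would add to the barrier. It argued that O4 should be a weak nucleophile for an oxyanion because its charge should spread over the ring and into the ester group. The forecaster expected that forming the new bond should pull charge back onto oxygen, which should raise the barrier. Against this, the benzylic position should lower the barrier through conjugation of the aromatic ring with the p-type orbital developing at C2. The forecaster judged that bromide should leave well. It concluded that these influences would balance in one figure for the barrier. The forecaster expected a transition state near the middle of the reaction or slightly past it. It reasoned that the weak nucleophile and the benzylic carbon should give a stretched C2-Br6 and a long O4-C2.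

Behind both geometries and energies stands OrbMol v2, which is a neural network potential. For the energies, the measure is gas-phase electronic energy, from the two partners' complex, where nothing else is named. The calculation arrives at a barrier of 11.5 kcal/mol. The blind guess of 12.0 kcal/mol for the barrier came out 0.5 kcal/mol too high. The barrier belongs to a single starting conformer.

How far the bonds have changed needs a measure: GFN2-xTB yielded the Wiberg bond orders and the charges. The calculation returns O4-C2 with a bond order of 0.27 at the saddle, C2-Br6 with a bond order of 0.49 and C3-O4 with a bond order of 1.36. The aryloxide has given up charge at the saddle point, and the fluorobenzyl bromide has taken up charge at the saddle point.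

Now the lengths of the two bonds named in the question. For the bond to bromide, the optimised structures give C2-Br6 of length 1.99 Å in the path's first minimum and C2-Br6 at 2.47 Å in the transition state. The guess of 2.40 Å for C2-Br6 turned out 0.07 Å too short. For the new bond, they give O4-C2 of length 1.46 Å at the path's end and O4-C2 at 2.08 Å at the saddle. The forecast of 2.02 Å for O4-C2 turned out 0.06 Å too short. The potential was built to copy ωB97M-V in def2-TZVPD.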